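The bonds that have to be made and broken stand in the reaction as drawn: `O=C(C(F)(F)F)[C@H:6]1[CH:3]=[CH:1][CH2:7][CH:11]=[CH:5]1>>O=C(C(F)(F)F)[c:6]1[cH:3][cH:1][cH:7][cH:11][cH:5]1.[H][H]`. As drawn, from left to right, this step is a loss of dihydrogen from a cyclohexa-1,4-diene to an arene. One bond forms, H6-H7, and two break, H6-C6 and C7-H7. The reactant is built on a six-membered carbocycle with two saturated ring atoms, C6 and C7, and two ring double bonds, C3-C1 and C11-C5. C6 is joined to C3 and C5 and carries H6 and a trifluoroacetyl group, a carbonyl carbon attached to a trifluoromethyl group, so the reactant is a trifluoromethyl ketone. C7 is joined to C1 and C11 and carries H7 and a second hydrogen atom, which has no label; it is the methylene carbon of the ring. C3, C1, C11 and C5 each carry one hydrogen atom, which gives seven hydrogen atoms on the ring. C6 and C7 stand opposite each other, with C3 and C1 between them on one path around the ring and C5 and C11 on the other. H6 and H7 are attached to different ring carbons in the reactant and to each other in the second product, dihydrogen. Within the ring, C6-C3, C6-C5, C1-C7 and C7-C11 gain double-bond character, and C3-C1 and C11-C5 give up double-bond character. The carbonyl group, the trifluoromethyl group and the bond from C6 to the carbonyl carbon are the same on both sides of the arrow. The organic product is a phenyl ketone: the six carbons now form a benzene ring, in which C6 bears the trifluoroacetyl group as its one substituent and C7 bears one hydrogen atom, like each of the other four ring carbons. B3LYP-D3(BJ)/def2-SVP for energies, geometries and harmonic frequencies alike, an ideal gas at 298.15 K and 1 atm; in this class one molecule passes through the saddle point, and barriers count from the reactant at its lowest located minimum. Added here are the changes in zero-point energy and thermal enthalpy and the entropy term, which is minus the temperature times the change in entropy. 43.8 kcal/mol in electronic energy, 39.5 kcal/mol in free energy: a correction of -4.3 kcal/mol. 74 reactions counted for the class: a median correction of -4.0 kcal/mol, four in five between -4.3 kcal/mol and -3.5 kcal/mol; here it lies at the lower end of that range. What to try on a further reaction of the class: take off 4.0 kcal/mol, allow a margin of 0.5 kcal/mol; at least four cases in five stayed inside that. For this reaction the median correction gives 39.8 kcal/mol, the computed barrier 39.5 kcal/mol: a gap of 0.3 kcal/mol, inside the margin.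

How often such an estimate holds was counted on some computed cases of the class; for further cases it may hold less often.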